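Note to self, groups at the reacting atoms, straight off the drawing: `C[N:1]1[CH2:5][C@@:9](C)(c2ccc([N+](=O)[O-])cc2)[C:8]1=O>>C[N:1]=[C:8]=O.C[C:9](c1ccc([N+](=O)[O-])cc1)=[CH2:5]`. As drawn, from left to right, this step is a [2+2] cycloreversion of a beta-lactam to an alkene and an isocyanate.

The left side is one molecule, the lactam `C[N:1]1[CH2:5][C@@:9](C)(c2ccc([N+](=O)[O-])cc2)[C:8]1=O`, and its ring has four atoms. In ring order they are N1, the methylene carbon C5, the quaternary carbon C9 and the carbonyl carbon C8, with C8 closing back onto N1. N1 carries a methyl group. C9 carries a second methyl group and a para-nitrophenyl ring, and it is the one stereocentre in the drawing. The nitro group sits opposite the ring carbon bonded to C9 and is drawn with a positive nitrogen and a negative oxygen.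

The right side is two molecules. One is methyl isocyanate, `C[N:1]=[C:8]=O`, which holds N1 and C8. The other is the alkene `[CH2:5]=[C:9](C)c1ccc([N+](=O)[O-])cc1`, which holds C5 and C9, with C5 as its methylene end.

Two ring bonds break, one on each side of the ring: C9-C8 breaks and C5-N1 breaks. The two remaining ring bonds stay as links between the same atoms, and each gains a second bond. C9-C5 rises to a double bond. N1-C8 rises to a double bond, which leaves C8 with two double bonds, one to N1 and one to its oxygen. C9 is no longer a stereocentre in the alkene.

Throughout this class one molecule becomes two; both reaction energies are taken between the separate, relaxed molecules of the two sides, the reactant side's energy being taken off the product side's; the geometries, the harmonic frequencies and the energies all come from one level, B3LYP-D3(BJ)/def2-SVP in the gas phase; the free energies refer to 298.15 K and to ideal gases at 1 atm each; by the entropy term is meant minus the temperature times the step's change of entropy: plus where entropy falls, minus where it rises. In electronic energy the reaction energy is 16.8 kcal/mol, in free energy -0.5 kcal/mol: this step's correction comes to -17.3 kcal/mol. One molecule ends as two, so vibration has turned into free motion: the entropy term alone comes to -14.7 kcal/mol; what is left of the correction, -2.6 kcal/mol, is zero-point energy and thermal enthalpy. Leaving the class aside and counting all 8,900 computed steps in which one molecule becomes two, none larger than 27 non-hydrogen atoms, the corrections have -15.2 kcal/mol as their median, and four in five of them lie from -17.1 kcal/mol to -13.4 kcal/mol; a step of an unknown class can go by the rule by the count of molecules: take 15.2 kcal/mol off its electronic reaction energy, with a margin of 1.9 kcal/mol. That margin comes from the steps counted, most of which lose a small molecule, and does not hold for every class: many steps that split a molecule take off about 18 kcal/mol. In this one class 46 steps are counted: median correction -16.8 kcal/mol, four fifths of them between -17.9 kcal/mol and -16.2 kcal/mol; this step's own correction lies inside that range. The reaction energy in free energy of a further step of this class is estimated as its electronic reaction energy less 16.8 kcal/mol, the margin being 1.1 kcal/mol, which is that range's greatest distance from the median and holds at least four in five of the counted corrections; what the margin covers is the correction's spread, not the error of a reaction energy. The rule by the count of molecules, worked on this step, gives 1.6 kcal/mol where the calculation has -0.5 kcal/mol: 2.1 kcal/mol apart, outside that rule's margin of 1.9 kcal/mol. With the class known, 16.8 kcal/mol less 16.8 kcal/mol comes to 0.0 kcal/mol, which leaves 0.5 kcal/mol to the computed -0.5 kcal/mol, inside the class's margin of 1.1 kcal/mol; the nearer estimate is the class's.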